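Frontier orbitals come first for me. Partner A is `[CH2-:4][N+:2]#[C:3]COC`, which bears N2, C3 and C4, and partner B is `[N:9]#[C:8]c1cc(F)cc(F)c1`, which bears C8 and N9. For partner A I take the HOMO of partner A at -5.5 eV at B3LYP-D3(BJ)/def2-SVP and the LUMO of partner A at -0.2 eV at B3LYP-D3(BJ)/def2-SVP. For partner B I take the HOMO of partner B at -7.7 eV at B3LYP-D3(BJ)/def2-SVP and the LUMO of partner B at -2.1 eV at B3LYP-D3(BJ)/def2-SVP. Two pairings are open, each filled orbital facing the empty orbital of the other partner. Which pairing has the narrower gap? The gap from the HOMO of partner B to the LUMO of partner A at B3LYP-D3(BJ)/def2-SVP, 7.5 eV, is larger than the gap from the HOMO of partner A to the LUMO of partner B at B3LYP-D3(BJ)/def2-SVP, 3.4 eV. I keep that in mind and turn to the drawing.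

The step as drawn is `COC[C:3]#[N+:2][CH2-:4].Fc1cc(F)cc([C:8]#[N:9])c1>>COC[C:3]1=[N:2][CH2:4][N:9]=[C:8]1c1cc(F)cc(F)c1`. As drawn, from left to right, this step is a 1,3-dipolar cycloaddition of a nitrile ylide to a cyano group. I read the atoms off one by one. N2 sits between C3 and C4. C4 is the methylene end, and C3 carries a methoxymethyl group. C8 carries the difluorophenyl ring, and N9 is the cyano nitrogen. Two bonds form, C3-C8 and C4-N9, and none breaks. C8-N9 and N2-C3 are drawn triple on the left and double on the right. The product holds a five-membered ring.

Now my open questions. How long are the new bonds at the saddle point? How far has each come? Does the change run in one stage or in two? Which partner gives electrons?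

I fix my terms. By bond order is meant the Wiberg bond order in the IAO basis, by charge the IAO charge, at B3LYP-D3(BJ)/def2-SVP. The saddle point has C3-C8 at 2.24 Å and C4-N9 at 2.39 Å at the transition state, along with a single imaginary frequency of 289i cm-1. For comparison I take C3-C8 measuring 1.51 Å at the product end of the path and C4-N9 measuring 1.44 Å. C3-C8 has made 27% of its change in bond order at the transition state, and C4-N9 has made 21% of its change in bond order. Where does that put this point on the path? The transition state is early. Along the path the bonds change in one stage. Two of the bonds already in place carry a C8-N9 bond order of 2.56 at the transition state and a C4-N2 bond order of 1.54.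

Next, the electrons. On partner A I compare -0.26 e on C4 at the reactant end of the path with -0.15 e on C4 at the transition state. On partner B I compare -0.23 e on N9 at the reactant end of the path with -0.30 e on N9 at the transition state.

Energies are next. The level is ωB97X-D/def2-SVP//B3LYP-D3(BJ)/def2-SVP in the gas phase, the energies are given in electronic energy and a barrier is counted from the complex of the two partners, unless something else is named. What does it cost to bend each partner into shape? The electronic distortion energy of partner A at B3LYP-D3(BJ)/def2-SVP in the gas phase, 11.9 kcal/mol, is larger than that of partner B, 9.7 kcal/mol. Against that cost stands an electronic interaction energy of -16.6 kcal/mol between the two distorted partners at the transition state at B3LYP-D3(BJ)/def2-SVP in the gas phase. How high is the barrier? The calculation gives a 13.5 kcal/mol barrier at ωB97X-D/def2-SVP//B3LYP-D3(BJ)/def2-SVP in the gas phase, in electronic energy, above the complex of the two partners. Where does the step end? It ends with a -61.7 kcal/mol reaction energy at ωB97X-D/def2-SVP//B3LYP-D3(BJ)/def2-SVP in the gas phase, in electronic energy, between the minima at the two ends of the path.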